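The reaction is `c1ccc2c(c1)C([N:3](C2)[CH:9]CC(C)C)=O.[CH2:1]=[CH:5]C(OC)=O>>COC(=O)[CH:5][CH2:1][C@H:9]([N:3]1C(c2c(cccc2)C1)=O)CC(C)C`. On seeing these structures, the forecaster thought first of the unpaired electron on C9. It reasoned that the lone pair on N3 would donate into the half-filled orbital. It also reasoned that the lactam carbonyl would draw on that same lone pair and weaken the donation. The radical should be moderately stabilised and electron-rich. The forecaster judged this a good polar match for the electron-poor alkene, and it expected partial charge transfer to lower the barrier. The forecaster argued that a carbon-carbon sigma bond replacing a pi bond would make the step clearly exothermic. The new radical at C5 was thought to gain stabilisation from the ester group. The forecaster inferred an early transition state with a long forming bond. It also expected the isobutyl group and the lactam ring on C9 to hinder the attack. Partial loss of delocalisation at C9 should add a further cost. The forecaster assumed a weak attraction between the two partners, and it reasoned that this would add to the barrier as well.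

The drawing shows an attack of a carbon radical on an alkene that bears an acceptor group. In the reactants C1 and C5 are joined by a double bond, C5 bears the ester group, and C9 carries the isobutyl group and N3. Between the drawn structures C9-C1 forms and C1-C5 becomes single. Both geometries and energies were computed with a neural network potential named OrbMol v2. Counting starts at the two partners' complex, in gas-phase electronic energy. For this addition the computation gives a barrier that comes to 7.4 kcal/mol. On the height of the climb, the blind guess of 8.0 kcal/mol for the barrier was 0.6 kcal/mol too high. The step carries a reaction energy that comes to -15.7 kcal/mol from one end of the path to the other. Only one starting conformer and arrangement of the partners was followed.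

The geometries come next. The alkene bond of the methyl acrylate shows C1-C5 measuring 1.32 Å at the path's reactant end, a C1-C5 distance of 1.36 Å in the transition state and a C1-C5 distance of 1.48 Å at the product end. For the bond from the radical centre to the lactam nitrogen, the optimised structures have C9-N3 at 1.37 Å at the start of the path, a C9-N3 distance of 1.37 Å at the saddle point and a C9-N3 distance of 1.46 Å at the product end. That leaves the new bond. The optimised structures show C9-C1 at 1.55 Å at the end of the path and a C9-C1 distance of 2.24 Å in the transition state. The guess of 2.32 Å for C9-C1 was 0.08 Å too long. The potential mimics ωB97M-V in def2-TZVPD.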